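`C[C:3]([CH:8]=[CH2:2])=[CH2:6].O=C/[CH:5]=[CH:9]/C(F)(F)F`

The bonds change within a ring of six reacting atoms at the saddle point, C2, C8, C3, C6, C5 and C9, in an endo arrangement with the diene s-cis. Four of these atoms come from the diene `C[C:3]([CH:8]=[CH2:2])=[CH2:6]`, which carries a methyl group on C3. The other two, C5 and C9, are the alkene carbons of `O=C/[CH:5]=[CH:9]/C(F)(F)F`; C5 bears the aldehyde group and C9 the trifluoromethyl group. The drawn structures fix what has to happen. C2-C9 forms and C6-C5 forms. C8-C3 rises to a double bond. C2-C8 drops to a single bond, C3-C6 drops to a single bond, and C9-C5 drops to a single bond. The product `C[C:3]1=[CH:8][CH2:2][C@@H:9](C(F)(F)F)[C@H:5](C=O)[CH2:6]1` is a cyclohexene in which the carbon bearing the trifluoromethyl group is bonded to the methylene carbon C2, and the carbon bearing the aldehyde group to the methylene carbon C6.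

The saddle point and the minima on both sides were optimised once only, and each further level enters as a single point on those structures. What remains open is how high the barrier of this step stands at each level, how the reaction energy is placed at each, and by how much each of the other levels differs from the geometry's own. For the convention, the level is B3LYP-D3(BJ)/def2-SVP in the gas phase and the energies are given in electronic energy, unless something else is named; a barrier is counted from the separated molecules.

As to the barriers, keeping the structures of the saddle point and of the minima on both sides as B3LYP-D3(BJ)/def2-SVP gave them, the barrier in electronic energy above the separated molecules in the gas phase is 4.9 kcal/mol at B3LYP-D3(BJ)/def2-SVP, 10.5 kcal/mol at B3LYP-D3(BJ)/def2-TZVP, 9.6 kcal/mol at M06-2X/6-311+G(d,p) and 7.2 kcal/mol at M06-2X/6-31G(d).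

The reaction energies are treated separately. At the geometry's own level the calculation gives a -50.5 kcal/mol reaction energy in electronic energy between the separate, relaxed molecules of the two sides at B3LYP-D3(BJ)/def2-SVP in the gas phase. With the second basis set on the same structures one finds a -40.5 kcal/mol reaction energy in electronic energy between the separate, relaxed molecules of the two sides at B3LYP-D3(BJ)/def2-TZVP//B3LYP-D3(BJ)/def2-SVP in the gas phase. The next single point yields a -51.4 kcal/mol reaction energy in electronic energy between the separate, relaxed molecules of the two sides at M06-2X/6-311+G(d,p)//B3LYP-D3(BJ)/def2-SVP in the gas phase. The remaining one returns a -56.1 kcal/mol reaction energy in electronic energy between the separate, relaxed molecules of the two sides at M06-2X/6-31G(d)//B3LYP-D3(BJ)/def2-SVP in the gas phase.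

The shifts in the barrier are taken in the same order. Set against B3LYP-D3(BJ)/def2-SVP, B3LYP-D3(BJ)/def2-TZVP//B3LYP-D3(BJ)/def2-SVP raises the barrier, counted from the separated molecules, by 5.7 kcal/mol, both in electronic energy in the gas phase. Set against B3LYP-D3(BJ)/def2-SVP, M06-2X/6-311+G(d,p)//B3LYP-D3(BJ)/def2-SVP raises the barrier, counted from the separated molecules, by 4.7 kcal/mol, both in electronic energy in the gas phase. Set against B3LYP-D3(BJ)/def2-SVP, M06-2X/6-31G(d)//B3LYP-D3(BJ)/def2-SVP raises the barrier, counted from the separated molecules, by 2.3 kcal/mol, both in electronic energy in the gas phase.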